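The first reactant, `C=CC[N+:9](=[CH2:7])[O-:1]`, carries its reacting atoms in a row: the methylene carbon C7, the positively charged nitrogen N9 and the negatively charged oxygen O1. C7 bears two hydrogens and nothing else, and N9 carries an allyl group. The second reactant, `[CH:4]#[C:6]Cl`, has a triple bond between C6, which carries the chlorine, and C4, which carries a hydrogen. In the product `C=CC[N:9]1[CH2:7][C:6](Cl)=[CH:4][O:1]1` two new bonds appear: C7-C6 forms and O1-C4 forms. C7-N9 drops to a single bond, C4-C6 drops to a double bond, and the formal charges on N9 and O1 are gone. The reacting atoms form a ring of five atoms at the transition state.

The forecaster reasoned that both new bonds would form in a single event. It reasoned that the chlorine would pull electron density from C6, so that the methylene carbon should attack there readily. The open methylene end was expected to keep the climb moderate, and the allyl group was thought to be a spectator. The forecaster argued that a triple bond should cost somewhat more to distort than a double bond would, and that the chlorine should trim this slightly. For the reaction energy, the forecaster expected a strongly negative value, since two pi bonds would be traded for two sigma bonds and the charge separation would vanish. It reasoned that the double bond left in the ring should take something away from this release.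

A convention comes before the energies: unless something else is named, an energy here is an electronic energy at ωB97M-V/def2-TZVP on geometries from B3LYP-D3(BJ)/def2-SVP in the gas phase, and a barrier is counted from the separated molecules. For the height of the saddle point, the blind forecast of 13.5 kcal/mol for the barrier in electronic energy above the separated molecules at ωB97M-V/def2-TZVP//B3LYP-D3(BJ)/def2-SVP in the gas phase lies 1.1 kcal/mol over the calculated value and counts as a hit. Concerning the energy difference between the two sides, the blind forecast of -38.0 kcal/mol for the reaction energy in electronic energy between the separate, relaxed molecules of the two sides at ωB97M-V/def2-TZVP//B3LYP-D3(BJ)/def2-SVP in the gas phase lies 18.0 kcal/mol over the calculated value.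

The same saddle point carries several barrier values. On the geometries optimised at B3LYP-D3(BJ)/def2-SVP, the saddle point's and those of the minima on both sides, the barrier in electronic energy above the separated molecules in the gas phase comes to 7.7 kcal/mol at B3LYP-D3(BJ)/def2-SVP, 12.0 kcal/mol at B3LYP/6-31G(d), 8.7 kcal/mol at M06-2X/6-31G(d), 12.2 kcal/mol at ωB97X-D/6-311+G(d,p) and 12.4 kcal/mol at ωB97M-V/def2-TZVP. Each can be quoted as a shift against the level of the geometries. Set against B3LYP-D3(BJ)/def2-SVP, B3LYP/6-31G(d)//B3LYP-D3(BJ)/def2-SVP raises the barrier, counted from the separated molecules, by 4.3 kcal/mol, both in electronic energy in the gas phase. Set against B3LYP-D3(BJ)/def2-SVP, M06-2X/6-31G(d)//B3LYP-D3(BJ)/def2-SVP raises the barrier, counted from the separated molecules, by 1.1 kcal/mol, both in electronic energy in the gas phase. Set against B3LYP-D3(BJ)/def2-SVP, ωB97X-D/6-311+G(d,p)//B3LYP-D3(BJ)/def2-SVP raises the barrier, counted from the separated molecules, by 4.5 kcal/mol, both in electronic energy in the gas phase.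

The surroundings of the molecules are the remaining variable, and the calculation describes each of two solvents by two continuum models. Going from the gas phase to a conductor-like polarizable continuum model of toluene at B3LYP-D3(BJ)/def2-SVP, in electronic energy, raises the barrier, counted from the separated molecules, by 1.6 kcal/mol. Going from the gas phase to the SMD (solvation model based on density) continuum model of toluene at B3LYP-D3(BJ)/def2-SVP, in electronic energy, moves the barrier, counted from the separated molecules, by 0.4 kcal/mol, which counts as about the same. Going from the gas phase to a conductor-like polarizable continuum model of acetonitrile at B3LYP-D3(BJ)/def2-SVP, in electronic energy, raises the barrier, counted from the separated molecules, by 3.0 kcal/mol. Going from the gas phase to the SMD (solvation model based on density) continuum model of acetonitrile at B3LYP-D3(BJ)/def2-SVP, in electronic energy, raises the barrier, counted from the separated molecules, by 1.3 kcal/mol.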